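`CO[C@H:5]1[C:7](=O)[CH:6]=[C:8]1C1CCCC1>>CO/[CH:5]=[C:8](/C1CCCC1)[CH:6]=[C:7]=O`

`CO[C@@H:5]1[C:7](=O)[CH:6]=[C:8]1O[Si](C)(C)C>>CO/[CH:5]=[C:8](/O[Si](C)(C)C)[CH:6]=[C:7]=O`

As drawn, from left to right, either reaction is an electrocyclic ring opening of a cyclobutenone to a vinylketene.

What stays the same in both reactions is the core of the molecule. The cyclopentyl member and the trimethylsiloxy member each start as a four-membered ring holding a ketone and a ring double bond. Go round the ring: C5 carries a methoxy group and a hydrogen, C7 is the ketone carbon, C6 carries a hydrogen, and C8 is double-bonded to C6 and singly bonded to C5. In both members the bond that breaks is C7-C5, the single bond between the ketone carbon and the carbon with the methoxy group, and the ring opens there. C6-C8 drops to a single bond, while C7-C6 and C8-C5 each rise to a double bond. The one group that is changed sits on C8: a cyclopentyl ring, attached through a ring carbon, in the cyclopentyl member, and a trimethylsiloxy group, attached through its oxygen, in the trimethylsiloxy member. C8 is neither end of the breaking bond, but it is bonded directly to C5, which is one end of it. Each product is an open chain: a ketene at C7 and C6, with C6 attached to C8, and C5 carrying the methoxy group at the far end.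

The zero of both barriers is the reactant at its lowest located minimum; electronic energy and the gas phase apply to every barrier here; two barriers that lie 1.0 kcal/mol or less apart count as too close to call; both levels use one set of geometries, optimised at B3LYP-D3(BJ)/def2-SVP.

At B3LYP/def2-SVP the barrier is 36.7 kcal/mol for the cyclopentyl member and 35.8 kcal/mol for the trimethylsiloxy member: 0.9 kcal/mol apart, and so too close to call.

At B3LYP-D3(BJ)/def2-SVP one finds a barrier of 37.1 kcal/mol for the cyclopentyl member and of 35.2 kcal/mol for the trimethylsiloxy member; the trimethylsiloxy member's is the lower by 1.9 kcal/mol.

Between B3LYP/def2-SVP and B3LYP-D3(BJ)/def2-SVP the two barriers move by +0.4 kcal/mol (the cyclopentyl member) and -0.6 kcal/mol (the trimethylsiloxy member): the gap (the trimethylsiloxy member's barrier less the cyclopentyl member's) goes from -0.9 kcal/mol to -1.9 kcal/mol and so moves by 1.0 kcal/mol.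

For the 350 pairs counted in this class, which 307 reactions make up, 0.6 kcal/mol is the median size of a barrier's move and 0.3 kcal/mol that of a gap's; eight of ten gaps move by 0.7 kcal/mol or less; taken over the 221 pairs whose gap is called at B3LYP/def2-SVP: the same order at B3LYP-D3(BJ)/def2-SVP in 211, the other order in none, too close to call in 10; this pair is one of those counted.

Turning to a further pair of the class, the gap at B3LYP/def2-SVP stands for the gap at B3LYP-D3(BJ)/def2-SVP, give or take 0.7 kcal/mol in eight cases of ten; the barriers themselves move at least twice as far: 0.6 kcal/mol in the median against 0.3 kcal/mol; these numbers are on the change of level alone, not on how true either level is.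

Worked on this pair: a move of 1.0 kcal/mol, beyond the allowance of 0.7 kcal/mol; too close to call at B3LYP/def2-SVP, the pair's order is called at B3LYP-D3(BJ)/def2-SVP: the trimethylsiloxy member has the lower barrier.

How often such an estimate holds was counted on some computed cases of the class; for further cases it may hold less often.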